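Start with the groups on the reacting atoms, as drawn: `[CH3:1][OH:9].COC(C/[CH:6]=[N:8]/C)OC>>[CH2:1]=[O:9].COC(C[CH2:6][NH:8]C)OC`. As drawn, from left to right, this step is an uncatalysed transfer of two hydrogens from an alcohol to an imine.

The alcohol is methanol, `[CH3:1][OH:9]`. Its carbon C1 carries three hydrogens, H1 among them, and a single bond to O9, and O9 carries H9. The partner, `C/[N:8]=[CH:6]/CC(OC)OC`, is an imine with a double bond between C6 and N8. N8 bears a methyl group. C6 bears one hydrogen and a chain: a methylene group, then a carbon with one hydrogen and two methoxy groups, which makes an acetal. That acetal carbon stands two bonds away from C6. Every molecule here is neutral and open-chain as drawn.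

Four bonds to hydrogen change. On the methanol side, H1-C1 breaks and O9-H9 breaks. On the imine side, H1-C6 forms and H9-N8 forms. H1 is bonded to carbon on both sides of the arrow, C1 on the left and C6 on the right. H9 is bonded to oxygen on the left, O9, and to nitrogen on the right, N8. The heavy atoms stay joined as they were, and two of their bonds change in order: C1-O9 rises to a double bond, and C6-N8 drops to a single bond. All six changes belong to the same step as drawn. The methyl group on N8, the methylene group and the acetal with its two methoxy groups appear in none of them.

What stands on the right is formaldehyde, `[CH2:1]=[O:9]`, and a secondary amine, `C[NH:8][CH2:6]CC(OC)OC`, whose C6 now bears two hydrogens and whose N8 now bears the former H9 beside its methyl group and the chain.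

B3LYP-D3(BJ)/def2-SVP for energies, geometries and harmonic frequencies alike, ideal gases at 298.15 K and 1 atm each; in this class two molecules meet at the saddle point, and barriers count from the separated molecules. Added here are the changes in zero-point energy and thermal enthalpy and the entropy term, which is minus the temperature times the change in entropy. This reaction's barrier: 18.6 kcal/mol in electronic energy, 29.2 kcal/mol in free energy; the correction is +10.6 kcal/mol. The entropy term alone comes to +12.9 kcal/mol: at the saddle point two molecules move as one unit, and free motion has turned into vibration. 76 reactions of the class are counted: their median correction is +10.6 kcal/mol, and four of five run from +10.0 kcal/mol to +12.3 kcal/mol; here it lies inside that range. A margin of 1.7 kcal/mol around the electronic barrier plus 10.6 kcal/mol took in at least four in five of these reactions: keep it for a further reaction. For this reaction the sum is 29.2 kcal/mol, the computed barrier 29.2 kcal/mol: a gap of 0.0 kcal/mol, inside the margin. B3LYP-D3(BJ)/def2-SVP puts this step's electronic barrier too low: on the same geometries ωB97M-V/def2-TZVP gives 29.2 kcal/mol.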